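`O=[C:6]1[NH:5][C@H:4](O)[CH2:1]1`

Two ring bonds break in this reaction, C1-C6 and C4-N5. Which other reactions change the same bonds, and how high do their barriers lie?

Start with the drawing. The reactant `O=[C:6]1[NH:5][C@H:4](O)[CH2:1]1` is a ring of four atoms: C1, C4, N5 and C6. C6 bears the ring's doubly bonded oxygen, C4 bears a hydroxyl group, C1 is a methylene carbon. C1-C6 breaks and C4-N5 breaks, and these two bonds lie opposite one another in the ring, so the molecule falls into two pieces. One piece keeps C4 and C1, and C4-C1 rises to a double bond: that is `O[CH:4]=[CH2:1]`. The other piece keeps N5 and C6, and N5-C6 rises to a double bond: that is `O=[C:6]=[NH:5]`. At the transition state the reacting atoms form a ring of four atoms.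

Before anything is worked out for this molecule itself, its relatives can be consulted. What makes them relatives?

What makes these reactions one class: C1-C6 and C4-N5 break, and C4-C1 and N5-C6 change their bond order; one reactant molecule; the RGD1 data set, computed anew at B3LYP-D3(BJ)/def2-SVP. Nothing else is shared by rule. The numbers of the class are counted over the 40 reactions of this class from the RGD1 data set that we have computed anew, each with a path of our own that joins its two ends.

A word on bookkeeping comes next: energies are given in electronic energy at ωB97M-V/def2-TZVP//B3LYP-D3(BJ)/def2-SVP in the gas phase, unless something else is named, and a barrier is counted from the minimum at the reactant end of the path.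

How close does such a card come when it is tried on its own entries? The test gives a mean absolute error of 11.5 kcal/mol for the card's own estimate of the barrier in electronic energy (the median of the other members), each member left out in turn.

Now the anchor. Over the set, the calculations give a median barrier of the class of 51.0 kcal/mol in electronic energy above the minimum at the reactant end of the path. The spread around it is marked at one end by a 10th-percentile barrier of the class of 37.8 kcal/mol. At the other end stands a 90th-percentile barrier of the class of 75.7 kcal/mol. For the energy change from one end of the path to the other, the card has a median reaction energy of the class of 22.0 kcal/mol in electronic energy.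

What does the card say for the molecule in hand? Here the class card's estimate of 51.8 kcal/mol for the barrier in electronic energy above the minimum at the reactant end of the path at ωB97M-V/def2-TZVP//B3LYP-D3(BJ)/def2-SVP in the gas phase, made without this reaction, came out 6.8 kcal/mol too high.

The case's own path is the yardstick for that number. For this ring opening the computed path has a barrier of 45.0 kcal/mol in electronic energy above the minimum at the reactant end of the path at ωB97M-V/def2-TZVP//B3LYP-D3(BJ)/def2-SVP in the gas phase. The two fragments come out at a reaction energy of 10.4 kcal/mol in electronic energy between the minima at the two ends of the path at ωB97M-V/def2-TZVP//B3LYP-D3(BJ)/def2-SVP in the gas phase.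

The lengths remain. How far apart are the atoms of the two breaking bonds at the saddle point? The card offers as landmarks a 10th-percentile C1-C6 length of 1.69 Å at the transition states of the class and a 90th-percentile C4-N5 length of 2.51 Å. For the carbon-carbon bond, the class card's estimate of 1.89 Å for C1-C6 at the transition state, made without this reaction, came out 0.20 Å too long. For the carbon-nitrogen bond, the class card's estimate of 2.14 Å for C4-N5 at the transition state, made without this reaction, came out 0.25 Å too short. The optimised saddle point of this reaction has lengths of 1.69 Å for C1-C6 and 2.39 Å for C4-N5 at the transition state.

Which of the two bonds has gone further by then? For that question, bond orders are Wiberg bond orders in the IAO basis, at B3LYP-D3(BJ)/def2-SVP. By this measure, C4-N5 is further along than C1-C6 at the transition state. As for where the saddle point lies along the path, this is a central transition state.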